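Which bonds have to be made and broken in `Br[C:9]([CH:1]=[CH2:3])=[CH2:5].COC(=O)C[CH:6]=[O:2]>>COC(=O)C[C@@H:6]1[CH2:3][CH:1]=[C:9](Br)[CH2:5][O:2]1`? C3-C6 and C5-O2 are the two bonds that form. Each of them joins one end of the four-carbon chain C3, C1, C9, C5 to one end of the carbon-oxygen double bond of the aldehyde group. C6-O2 drops to a single bond, C3-C1 and C9-C5 drop to single bonds, and C1-C9 rises to a double bond. A six-membered ring closes in the product, with the bromine on C9 and the ester side chain on C6. As drawn, from left to right, this step is a hetero-Diels-Alder reaction of a diene with a heterodienophile.

Where does the passage from one side to the other lie? The saddle point and the minima on both sides were optimised at B3LYP-D3(BJ)/def2-SVP in the gas phase. At the saddle point the reacting atoms form a ring of six atoms, and the transition state is exo. Every other level in this text is a single point on those geometries.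

How high is the barrier at the level of the geometries? What follows is electronic energy at B3LYP-D3(BJ)/def2-SVP in the gas phase, with each barrier counted from the separated molecules, wherever nothing else is named. The calculation arrives at a 17.8 kcal/mol barrier in electronic energy above the separated molecules at B3LYP-D3(BJ)/def2-SVP in the gas phase.

What do the single points give for the same saddle point? The first of them yields a 22.9 kcal/mol barrier in electronic energy above the separated molecules at B3LYP-D3(BJ)/def2-TZVP//B3LYP-D3(BJ)/def2-SVP in the gas phase. A second pair of levels starts with a 16.2 kcal/mol barrier in electronic energy above the separated molecules at PBE0-D3(BJ)/def2-SVP//B3LYP-D3(BJ)/def2-SVP in the gas phase. Its partner in the pair gives a 20.1 kcal/mol barrier in electronic energy above the separated molecules at PBE0-D3(BJ)/def2-TZVP//B3LYP-D3(BJ)/def2-SVP in the gas phase. Two further levels remain. One of them comes to a 25.0 kcal/mol barrier in electronic energy above the separated molecules at M06-2X/def2-TZVP//B3LYP-D3(BJ)/def2-SVP in the gas phase. The other comes to a 24.7 kcal/mol barrier in electronic energy above the separated molecules at ωB97M-V/def2-TZVP//B3LYP-D3(BJ)/def2-SVP in the gas phase.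

What does the whole step release, from the separate reactants to the product? The level of the geometries has a reaction energy of -30.3 kcal/mol in electronic energy between the separate, relaxed molecules of the two sides at B3LYP-D3(BJ)/def2-SVP in the gas phase. The first single point has a reaction energy of -23.3 kcal/mol in electronic energy between the separate, relaxed molecules of the two sides at B3LYP-D3(BJ)/def2-TZVP//B3LYP-D3(BJ)/def2-SVP in the gas phase. The second pair opens with a reaction energy of -38.9 kcal/mol in electronic energy between the separate, relaxed molecules of the two sides at PBE0-D3(BJ)/def2-SVP//B3LYP-D3(BJ)/def2-SVP in the gas phase. Its partner has a reaction energy of -33.6 kcal/mol in electronic energy between the separate, relaxed molecules of the two sides at PBE0-D3(BJ)/def2-TZVP//B3LYP-D3(BJ)/def2-SVP in the gas phase. The two remaining levels have a reaction energy of -31.2 kcal/mol in electronic energy between the separate, relaxed molecules of the two sides at M06-2X/def2-TZVP//B3LYP-D3(BJ)/def2-SVP in the gas phase and a reaction energy of -30.6 kcal/mol in electronic energy between the separate, relaxed molecules of the two sides at ωB97M-V/def2-TZVP//B3LYP-D3(BJ)/def2-SVP in the gas phase.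

How far does each barrier lie from the one at the level of the geometries? Taking the levels in the same order, with B3LYP-D3(BJ)/def2-SVP as the reference, B3LYP-D3(BJ)/def2-TZVP//B3LYP-D3(BJ)/def2-SVP gives a barrier, counted from the separated molecules, that is 5.1 kcal/mol higher, in electronic energy in the gas phase. For the second pair, with B3LYP-D3(BJ)/def2-SVP as the reference, PBE0-D3(BJ)/def2-SVP//B3LYP-D3(BJ)/def2-SVP gives a barrier, counted from the separated molecules, that is 1.6 kcal/mol lower, in electronic energy in the gas phase. In the same pair, with B3LYP-D3(BJ)/def2-SVP as the reference, PBE0-D3(BJ)/def2-TZVP//B3LYP-D3(BJ)/def2-SVP gives a barrier, counted from the separated molecules, that is 2.3 kcal/mol higher, in electronic energy in the gas phase. Of the two remaining levels, with B3LYP-D3(BJ)/def2-SVP as the reference, M06-2X/def2-TZVP//B3LYP-D3(BJ)/def2-SVP gives a barrier, counted from the separated molecules, that is 7.2 kcal/mol higher, in electronic energy in the gas phase. Lastly, with B3LYP-D3(BJ)/def2-SVP as the reference, ωB97M-V/def2-TZVP//B3LYP-D3(BJ)/def2-SVP gives a barrier, counted from the separated molecules, that is 6.9 kcal/mol higher, in electronic energy in the gas phase.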